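In the labelled reaction `O=[S:7]1(=O)[CH2:6][CH:1]=[CH:8][C@@H:5]1c1ccco1>>O=[S:7]=O.c1coc(/[CH:5]=[CH:8]/[CH:1]=[CH2:6])c1`, the sulfur S7 carries two oxygen atoms and stands in a five-membered ring between two carbons, the methylene carbon C6 and the methine carbon C5. C5 bears a furan ring, joined through the furan carbon next to the furan oxygen, and one hydrogen, and it is the stereocentre of the reactant `O=[S:7]1(=O)[CH2:6][CH:1]=[CH:8][C@@H:5]1c1ccco1`. C6 bears two hydrogens and no further group. The remaining ring atoms, C1 and C8, are joined by the double bond of the ring, with C1 attached to C6 and C8 attached to C5. The ring is therefore unsymmetrical: of the two carbon-sulfur bonds, C6-S7 ends at a methylene carbon and C5-S7 ends at the carbon with the furan ring. Each carbon attached to sulfur is also attached to one carbon of the double bond C1-C8.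

The product side holds two molecules, sulfur dioxide `O=[S:7]=O` and the open-chain diene `[CH2:6]=[CH:1]/[CH:8]=[CH:5]/c1ccco1`. Sulfur keeps both oxygen atoms and has no carbon neighbour left, so C6-S7 breaks and C5-S7 breaks in the same step. The four carbons C6, C1, C8 and C5 stay linked as a chain in that sequence. Along this chain, C6-C1 rises to a double bond, C1-C8 drops to a single bond, and C8-C5 rises to a double bond. Each of the two carbons that parts from sulfur thus ends in a new double bond to its carbon neighbour in the chain. C6 becomes the methylene end of the diene, and C5 becomes a carbon with one hydrogen and the furan ring, no longer a stereocentre. As drawn, the furan ring on C5 and the vinyl group on C8 stand trans across C8-C5. No bond of the furan ring stands among those that change, so the furan ring passes through the step as a substituent on the end of the diene. What remains to settle is the height of the saddle point that separates the ring from the two molecules.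

Each number in a solvent rests on single points at the gas-phase geometries, in electronic energy at B3LYP-D3(BJ)/def2-SVP, and is set against the gas phase; the barrier is counted from the minimum at the reactant end of the path; up to 0.5 kcal/mol counts as about the same. For the extrusion from the ring, the calculation gives a barrier of 12.2 kcal/mol in the gas phase. Acetonitrile raises the barrier by 0.7 kcal/mol in the conductor-like model and raises it by 0.5 kcal/mol in SMD: the second counts as about the same as in the gas phase. Toluene raises the barrier by 0.4 kcal/mol in the conductor-like model and leaves it unchanged to the tenth of a kcal/mol in SMD: both count as about the same as in the gas phase. In the conductor-like model the barrier comes out about the same in acetonitrile and in toluene: 0.3 kcal/mol apart. By charge is meant the IAO charge. The labelled atoms are the sulfur S7 and the four carbons C6, C1, C8 and C5 of the drawn ring, and at them C6-S7 and C5-S7 break, C6-C1 and C8-C5 rise to double bonds, and C1-C8 drops to a single bond. At the transition state the labelled atoms bear 0.53 e less charge, signs aside, than at the reactant end of the path. In every 100 steps computed alike whose labelled atoms bear over 0.10 e less charge, signs aside, at the transition state, acetonitrile in the conductor-like model lowers the barrier in 31, raises it in 34 and leaves it about the same in 35: this step belongs to the 34 with the higher barrier; in SMD acetonitrile leaves this step's barrier about the same. This step's gas-phase barrier is better taken from ωB97M-V/def2-TZVP, which on the same geometries gives 26.6 kcal/mol.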